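Both reactions use one oxidant, `FC(F)(F)[C:7](=[O:1])[O:3][OH:4]`, and both deliver its oxygen O4, the one that carries H4, to a vinyl group on a benzene ring. As drawn for the 4-acetylphenyl member, which starts from `C=Cc1ccc(C(C)=O)cc1`, the step is `CC(=O)c1ccc([CH:5]=[CH2:6])cc1.FC(F)(F)[C:7](=[O:1])[O:3][OH:4]>>CC(=O)c1ccc([C@H:5]2[CH2:6][O:4]2)cc1.FC(F)(F)[C:7]([OH:1])=[O:3]`. In both reactions C6-O4 and C5-O4 form, O4-O3 and O4-H4 break, and H4-O1 forms, leaving an epoxide beside `[O:3]=[C:7]([OH:1])C(F)(F)F`. In the vinyl group, C5-C6 drops to a single bond; in the acid part, C7-O1 drops to a single bond and O3-C7 rises to a double bond.

The 4-cyanophenyl member starts from `N#Cc1ccc([CH:5]=[CH2:6])cc1`. The two reactions differ in one group, an acetyl group against a cyano group. It stands on the ring carbon opposite the one that carries C5, on no atom that gains or loses a bond and next to none of them.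

How high is the barrier in each member, and does the exchange move it? At the transition state, how far has O4 come toward C5 and toward C6? Where do the peroxide bond and H4 stand, and where does the step end?

The energies come into play here. Read every energy as electronic energy at ωB97M-V/def2-TZVP on geometries from B3LYP-D3(BJ)/def2-SVP in the gas phase unless the sentence names something else, and every barrier as measured from the separated molecules. In the calculation, going from the 4-cyanophenyl member to the 4-acetylphenyl member lowers the barrier in electronic energy above the separated molecules at ωB97M-V/def2-TZVP//B3LYP-D3(BJ)/def2-SVP in the gas phase by 1.3 kcal/mol, from 19.5 kcal/mol to 18.2 kcal/mol.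

Now the transition state of each member. The bond orders are of Wiberg's kind, in the IAO basis and the charges are IAO charges, at B3LYP-D3(BJ)/def2-SVP. C5 is the vinyl carbon that carries the ring, and the bonds to ask about are C5-O4 and C6-O4. Which carbon has O4 reached further? C6-O4 at the transition state of the 4-acetylphenyl member, 2.01 Å, is shorter than C5-O4, 2.34 Å, and C6-O4 is further along than C5-O4 at the transition state of the 4-acetylphenyl member. Turning to the cyano group, C5-O4 at the transition state of the 4-cyanophenyl member, 2.34 Å, is longer than C6-O4, 1.99 Å, and at the transition state of the 4-cyanophenyl member, C5-O4 is less advanced than C6-O4.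

The breaking bond O4-O3 comes next, set beside the bond at C5: at the transition state of the 4-acetylphenyl member, C5-O4 is less advanced than O4-O3, and at the transition state of the 4-cyanophenyl member, O4-O3 is further along than C5-O4.

H4 remains to be placed between O4 and O1. H4-O1 at the transition state of the 4-acetylphenyl member, 1.76 Å, is longer than O4-H4, 1.00 Å, and at the transition state of the 4-acetylphenyl member, H4-O1 and O4-H4 are about equally far along. With the cyano group, H4-O1 at the transition state of the 4-cyanophenyl member, 1.75 Å, is longer than O4-H4, 1.00 Å, and H4-O1 and O4-H4 are about equally far along at the transition state of the 4-cyanophenyl member. Set beside the bonds to H4, the heavy-atom bonds stand as follows: at the transition state of the 4-acetylphenyl member, O4-O3 is further along than H4-O1, and at the transition state of the 4-acetylphenyl member, H4-O1 is less advanced than C6-O4. The cyano group's structure gives the corresponding pair: O4-O3 is further along than H4-O1 at the transition state of the 4-cyanophenyl member, and at the transition state of the 4-cyanophenyl member, H4-O1 is less advanced than C6-O4.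

Across the pair, the two members are about the same in the C6-O4 distance, the C5-O4 distance, the H4-O1 distance, the O4-H4 distance, the O4-O3 distance, the charge on C6, the charge on C5, the charge on O4, the charge on H4, the charge on O3 and the charge on O1, all at the transition state. As for the place on the path, the transition state is early in both members.

Where does the step end? The reaction energy in electronic energy between the separate, relaxed molecules of the two sides at ωB97M-V/def2-TZVP//B3LYP-D3(BJ)/def2-SVP in the gas phase for the 4-cyanophenyl member, -52.0 kcal/mol, and that for the 4-acetylphenyl member, -52.1 kcal/mol, are about the same.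

Beside the first comparison of barriers stands a second: the barrier in electronic energy above the separated molecules at B3LYP-D3(BJ)/def2-SVP in the gas phase for the 4-cyanophenyl member, 8.1 kcal/mol, and that for the 4-acetylphenyl member, 7.2 kcal/mol, are about the same.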